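`O=[C:1]1[CH2:4]/[C:2](=C/OC(F)(F)F)[O:5]1`

The bonds that have to be broken are C4-C2 and C1-O5, so let us write the step on the board with its labels: `O=[C:1]1[CH2:4]/[C:2](=C/OC(F)(F)F)[O:5]1>>O=[C:1]=[CH2:4].FC(F)(F)OC=[C:2]=[O:5]`. We start by walking round the ring of the reactant. C1, C4, C2 and O5 make up the four-membered ring as drawn. C1 carries the carbonyl oxygen, C4 is the methylene carbon, and C2 carries an exocyclic double bond to a carbon bearing the trifluoromethoxy group. Now we cut the ring at our two bonds and see what lies on the right. C1 and C4 leave as `[CH2:4]=[C:1]=O`, and C4-C1 rises to a double bond. C2 and O5 leave as `[O:5]=[C:2]=COC(F)(F)F`, and O5-C2 rises to a double bond.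

The step drawn here, read from left to right, is a [2+2] cycloreversion of a 4-alkylidene beta-lactone to two ketenes.

The saddle point and the minima on both sides are optimised at B3LYP-D3(BJ)/def2-SVP, and every other level we use today is a single point on those geometries. That leaves us with some open questions. How high is the saddle point above the reactant? What number does each other level give for it? And what energy lies between the reactant and the two separated ketenes?

Let us fix our convention before we write any energy down: what follows is electronic energy at B3LYP-D3(BJ)/def2-SVP in the gas phase wherever nothing else is named, with each barrier counted from the reactant at its lowest located minimum. The optimisation's own level gives the step a barrier in electronic energy above the reactant at its lowest located minimum at B3LYP-D3(BJ)/def2-SVP in the gas phase that comes to 46.5 kcal/mol. The first single point keeps the functional and takes another basis set, and there the step has a barrier in electronic energy above the reactant at its lowest located minimum at B3LYP-D3(BJ)/def2-TZVP//B3LYP-D3(BJ)/def2-SVP in the gas phase that comes to 41.5 kcal/mol. Keeping the original basis set and taking another functional, we write down a barrier in electronic energy above the reactant at its lowest located minimum at PBE0-D3(BJ)/def2-SVP//B3LYP-D3(BJ)/def2-SVP in the gas phase that comes to 50.9 kcal/mol. The last single point brings a functional and a basis set of its own, and the calculation yields a barrier in electronic energy above the reactant at its lowest located minimum at ωB97X-D/6-311+G(d,p)//B3LYP-D3(BJ)/def2-SVP in the gas phase that comes to 46.1 kcal/mol.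

Now we turn to the two ends of the step, leaving the saddle point aside. We take the levels in the same order and begin with the optimisation's own, which gives a reaction energy of 34.7 kcal/mol in electronic energy between the separate, relaxed molecules of the two sides at B3LYP-D3(BJ)/def2-SVP in the gas phase. The other basis set brings us a reaction energy of 28.9 kcal/mol in electronic energy between the separate, relaxed molecules of the two sides at B3LYP-D3(BJ)/def2-TZVP//B3LYP-D3(BJ)/def2-SVP in the gas phase. With the other functional, the board gets a reaction energy of 42.6 kcal/mol in electronic energy between the separate, relaxed molecules of the two sides at PBE0-D3(BJ)/def2-SVP//B3LYP-D3(BJ)/def2-SVP in the gas phase. The last single point completes the column with a reaction energy of 33.8 kcal/mol in electronic energy between the separate, relaxed molecules of the two sides at ωB97X-D/6-311+G(d,p)//B3LYP-D3(BJ)/def2-SVP in the gas phase.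

Back to the barrier, then, and we write each single point against the optimisation's own level. We begin with the basis set: in electronic energy in the gas phase, the change from B3LYP-D3(BJ)/def2-SVP to B3LYP-D3(BJ)/def2-TZVP//B3LYP-D3(BJ)/def2-SVP lowers the barrier, counted from the reactant at its lowest located minimum, by 5.0 kcal/mol. Next comes the other functional: in electronic energy in the gas phase, the change from B3LYP-D3(BJ)/def2-SVP to PBE0-D3(BJ)/def2-SVP//B3LYP-D3(BJ)/def2-SVP raises the barrier, counted from the reactant at its lowest located minimum, by 4.4 kcal/mol. And for the last single point on our list, in electronic energy in the gas phase, the change from B3LYP-D3(BJ)/def2-SVP to ωB97X-D/6-311+G(d,p)//B3LYP-D3(BJ)/def2-SVP moves the barrier, counted from the reactant at its lowest located minimum, by 0.4 kcal/mol, which counts as about the same.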